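Notes to self on the ring closure of `C/[N:6]=[C:5](\N)[CH:4]=[C:7](N)N` to `C[N:6]1[C:7](N)(N)[CH:4]=[C:5]1N`.

Bond bookkeeping, read straight off the drawn structures. C7-N6 forms, and that is the only new bond. Nothing breaks outright. C7-C4 drops to a single bond, C5-C4 rises to a double bond, and C5-N6 drops to a single bond. So the chain N6, C5, C4, C7 ties its two ends to each other. At the saddle point the reacting atoms form a ring of four atoms. N6 carries the methyl group throughout. C5 carries one amino group, C7 carries two. In the product C7 has four single bonds: two to its amino groups, one to C4 and one to N6.

Geometries: the saddle point and the minima on both sides were optimised at B3LYP-D3(BJ)/def2-SVP in the gas phase. Every other level is a single point on those same structures.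

Questions to keep open while reading on. How high is the climb to a four-membered closure like this one? How much does the number move when the level changes on unchanged structures? What does the closed product cost against the open chain?

Convention before any number: energies are given in electronic energy at B3LYP-D3(BJ)/def2-SVP in the gas phase, unless something else is named, and a barrier is counted from the minimum at the reactant end of the path.

Barriers now. The calculation gives the following spread: on the geometries optimised at B3LYP-D3(BJ)/def2-SVP, the saddle point's and those of the minima on both sides, the barrier in electronic energy above the minimum at the reactant end of the path in the gas phase comes to 43.6 kcal/mol at B3LYP-D3(BJ)/def2-SVP, 44.3 kcal/mol at B3LYP/def2-SVP, 44.2 kcal/mol at M06-2X/def2-TZVP and 42.4 kcal/mol at ωB97M-V/def2-TZVP.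

Reaction energies get their own paragraph, same order of levels. At the geometry's own level the calculation gives a reaction energy in electronic energy between the minima at the two ends of the path at B3LYP-D3(BJ)/def2-SVP in the gas phase that comes to 38.4 kcal/mol. Taking the dispersion term away, it gives a reaction energy in electronic energy between the minima at the two ends of the path at B3LYP/def2-SVP//B3LYP-D3(BJ)/def2-SVP in the gas phase that comes to 39.2 kcal/mol. The next level yields a reaction energy in electronic energy between the minima at the two ends of the path at M06-2X/def2-TZVP//B3LYP-D3(BJ)/def2-SVP in the gas phase that comes to 34.3 kcal/mol. The remaining one yields a reaction energy in electronic energy between the minima at the two ends of the path at ωB97M-V/def2-TZVP//B3LYP-D3(BJ)/def2-SVP in the gas phase that comes to 33.1 kcal/mol.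

Now the shifts of the barrier against the geometry's own level. On the dispersion term, at B3LYP-D3(BJ)/def2-SVP, in electronic energy, the D3(BJ) dispersion term moves the barrier, counted from the minimum at the reactant end of the path, by 0.7 kcal/mol, which counts as about the same. Then the two single-point levels with the other basis set, one at a time. For this saddle point the calculation finds that, set against B3LYP-D3(BJ)/def2-SVP, M06-2X/def2-TZVP//B3LYP-D3(BJ)/def2-SVP moves the barrier, counted from the minimum at the reactant end of the path, by 0.6 kcal/mol, which counts as about the same, both in electronic energy in the gas phase. And to finish the list, set against B3LYP-D3(BJ)/def2-SVP, ωB97M-V/def2-TZVP//B3LYP-D3(BJ)/def2-SVP lowers the barrier, counted from the minimum at the reactant end of the path, by 1.2 kcal/mol, both in electronic energy in the gas phase.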